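Take a look at the one thing that separates these two reactions: a single group, 3-chlorophenyl in one member and cyanomethyl in the other. Here is the 3-chlorophenyl member as drawn: `CC(C)(c1cccc(Cl)c1)[C:1]#[CH:7].C[S:4][OH:9]>>CC(C)(c1cccc(Cl)c1)[C:1](=[CH2:7])[S@@:4](C)=[O:9]`. And here is the cyanomethyl member: `CC(C)(CC#N)[C:1]#[CH:7].C[S:4][OH:9]>>CC(C)(CC#N)[C:1](=[CH2:7])[S@:4](C)=[O:9]`. The partner in both is the same small molecule, `CSO`.

Where does the changed group sit? You can read that off the drawing. It stands on a carbon that also bears two methyl groups, and that carbon is joined to C1. Now read off the reacting bonds. C1-S4 forms, C7-H9 forms, and O9-H9 breaks. The group stands on none of these reacting atoms, then; it is next to C1.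

That leaves you with some open questions. What does a change at this spot do to the barrier? What happens at C1 and S4? What happens to H9, the hydrogen passing from O9 to C7? And where does the step end?

Take the barrier now. For all the energies here, barriers are counted from the separated molecules; unless something else is named they are given in electronic energy, in the gas phase, at ωB97M-V/def2-TZVP//B3LYP-D3(BJ)/def2-SVP. Across this pair, going from the 3-chlorophenyl member to the cyanomethyl member raises the barrier in electronic energy above the separated molecules at ωB97M-V/def2-TZVP//B3LYP-D3(BJ)/def2-SVP in the gas phase by 3.5 kcal/mol, from 9.5 kcal/mol to 13.0 kcal/mol.

Next, put the two transition states side by side. For the terms you are about to meet, by bond order is meant the Wiberg bond order in the IAO basis, by charge the IAO charge, at B3LYP-D3(BJ)/def2-SVP. Begin at C1, the reacting atom beside the group, and at S4, the atom bonding to it. What do you find there, and across the reacting bonds as a whole? The two members are about the same in the mean share of their change in bond order that the three forming and breaking bonds have made, the charge on C7, the charge on C1, the charge on S4, the charge on O9, the charge on H9 and the synchronicity, all at the transition state.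

Then turn to H9. In each member, which has come further, the breaking O9-H9 or the forming C7-H9? At the transition state of the 3-chlorophenyl member, O9-H9 and C7-H9 are about equally far along, and O9-H9 and C7-H9 are about equally far along at the transition state of the cyanomethyl member. Where does the saddle point stand on the path? The transition state is central in both members.

And the end of the step, where both members carry the new sulfur substituent on C1? The reaction energy in electronic energy between the separate, relaxed molecules of the two sides at ωB97M-V/def2-TZVP//B3LYP-D3(BJ)/def2-SVP in the gas phase for the cyanomethyl member, -28.2 kcal/mol, is higher than that for the 3-chlorophenyl member, -30.9 kcal/mol.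

One last look, at the two barriers from the level used for the geometries. The barrier in electronic energy above the separated molecules at B3LYP-D3(BJ)/def2-SVP in the gas phase for the cyanomethyl member, 6.5 kcal/mol, is higher than that for the 3-chlorophenyl member, 3.2 kcal/mol.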